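A forecaster working blind could see the two structures, the bonds that change, the level and the medium, and it could see no number from the calculation. The reaction as drawn is `CC[B:1](CC)[CH2:7][C:9](C1OCCO1)=[O:8]>>CC[B:1](CC)[O:8][C:9](C1OCCO1)=[CH2:7]`. The step drawn here, read from left to right, is a 1,3-shift of boron from carbon to oxygen in an alpha-boryl ketone. On the left, B1 carries two ethyl groups and the methylene carbon C7. C7 is joined to the carbonyl carbon C9, which bears O8 and a five-membered ring holding two oxygen atoms. On the right, B1 is bonded to O8, and C7 and C9 are joined by a double bond. Boron thus has three bonds on both sides: two to ethyl carbons, and a third to C7 on the left and to O8 on the right. The B1-O8 bond forms and the B1-C7 bond breaks. The C9-O8 bond drops to a single bond, and the C7-C9 bond rises to a double bond. The ring and the two ethyl groups stay unchanged in the drawing.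

From these structures the forecaster pictured boron moving within one molecule in a single concerted event. It reasoned that the empty p orbital on boron would accept a lone pair from the carbonyl oxygen before the boron-carbon bond had broken much. That donation was thought to lower the barrier considerably. The two ethyl groups should leave the orbital open enough. The forecaster judged that the ring on C9 would make O8 slightly less basic and raise the barrier a little. The forecaster argued that exchanging a boron-carbon bond for a much stronger boron-oxygen bond would make the step strongly exothermic. It concluded that the transition state should resemble the reactant, with B1-C7 moderately stretched and B1-O8 still beyond its final single-bond length. The forecaster expected the donation to keep the barrier down, and it expected a transition state on the early side.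

The calculation now takes over. Here the level is ωB97X-D/def2-TZVP//B3LYP-D3(BJ)/def2-SVP in the gas phase, energies are told in electronic energy and a barrier is measured from the reactant at its lowest located minimum, save where something else is named. The transition state has a single imaginary frequency of 377i cm-1, and the path runs in one stage. For the climb from the reactant, the calculation gives a barrier of 15.6 kcal/mol at ωB97X-D/def2-TZVP//B3LYP-D3(BJ)/def2-SVP in the gas phase, in electronic energy, above the reactant at its lowest located minimum. The blind forecast of 12.0 kcal/mol for the barrier in electronic energy above the reactant at its lowest located minimum at ωB97X-D/def2-TZVP//B3LYP-D3(BJ)/def2-SVP in the gas phase came out 3.6 kcal/mol too low. The overall step comes with a -14.2 kcal/mol reaction energy at ωB97X-D/def2-TZVP//B3LYP-D3(BJ)/def2-SVP in the gas phase, in electronic energy, between the reactant and the product, each at its lowest located minimum.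

Geometry comes next, starting with the bond that breaks. The path opens with a B1-C7 distance of 1.59 Å at the reactant end of the path. The optimised transition state has a B1-C7 distance of 1.86 Å at the transition state. The forecast of 1.95 Å for B1-C7 came out 0.09 Å too long, which counts as a hit. The new bond to oxygen is traced from the other end of the path, which has a B1-O8 distance of 1.37 Å at the product end of the path. The computed transition state has a B1-O8 distance of 1.59 Å at the transition state. The forecast of 1.80 Å for B1-O8 came out 0.21 Å too long.

The electronic picture needs its own convention. The charges are IAO charges and the bond orders are of Wiberg's kind, in the IAO basis, at B3LYP-D3(BJ)/def2-SVP. The computed transition state carries a bond order of 0.69 for B1-O8 at the transition state and a bond order of 0.58 for B1-C7. Within the carbon and oxygen framework, the same structure carries a bond order of 1.30 for C7-C9 and a bond order of 1.37 for C9-O8. Boron comes first among the charges: the reactant end has 0.37 e on B1 at the reactant end of the path, and the transition state has 0.31 e on B1 at the transition state. For the oxygen, the reactant end has -0.41 e on O8 at the reactant end of the path, and the transition state has -0.35 e on O8 at the transition state. For the methylene carbon, the reactant end has -0.44 e on C7 at the reactant end of the path, and the transition state has -0.44 e on C7 at the transition state.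

The position of the transition state on the path remains to be read from the bonds that form and break. B1-O8 has made 59% of its change in bond order, and B1-C7 has made 40% of its change in bond order. At the transition state, B1-O8 is further along than B1-C7. B1-C7 makes up 79% of the stretching of the two forming and breaking bonds in the imaginary mode, and B1-O8 makes up 21% of the stretching of the two forming and breaking bonds in the imaginary mode. The two forming and breaking bonds have made 49% of their change in bond order on average at the transition state, with a synchronicity of 0.81 at the transition state. The blind forecast that the transition state would be early does not hold: the transition state is central.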